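I look at `C[C:4]1(C)[C:9](=O)[NH:1][CH:8]1O` and retell the forecaster's first thought. The forecaster pictured a four-membered lactam ring that would fall apart into an enol and a heterocumulene. Let me read the drawing myself. The ring of the reactant has four atoms: C4, C9, N1 and C8. C4 carries two methyl groups. C9 carries the carbonyl oxygen. C8 carries the hydroxyl group. The products are `C[C:4](C)=[CH:8]O` and `O=[C:9]=[NH:1]`. Two ring bonds go: C4-C9 breaks, and C8-N1 breaks. C4-C8 rises to a double bond. N1-C9 rises to a double bond.

Now the forecaster's reasoning on the barrier. The forecaster reasoned that stretching two sigma bonds would be costly while the new pi systems would be only partly made. It thought that opening the small ring would help, and that stable products should help as well. The forecaster expected the cost to remain large all the same.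

Next the two lengths. The forecaster argued that the oxygen lone pair of the hydroxyl group could support positive character on C8. It reasoned that negative character on N1 would spread into the neighbouring carbonyl group. The forecaster concluded that C8-N1 should stretch further than the other breaking bond. It thought that cleavage of C4-C9 would be less polar, and that the methyl groups would offer nothing comparable. I note the guess: C8-N1 was expected to be the longer of the two at the saddle point.

Then the position. The forecaster pictured both bonds stretched beyond normal but neither gone, with the new double bonds expected to be only partly there. The forecaster judged that the transition state would be central.

That is the forecast. I turn to the calculation.

The energies are electronic energies at B3LYP-D3/TZVP in the gas phase, each side as the set optimised it, each molecule on its own: the energies and the saddle point come from the RGD1 data set, which assigned the saddle point to this reaction with a trained classifier and reports no path followed from it at a DFT level. Ours are the bond orders (Wiberg, IAO basis) and the IAO charges, at B3LYP-D3(BJ)/def2-SVP on the set's geometries.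

I take geometry before energy. The optimised saddle point has a C4-C9 distance of 1.78 Å at the transition state. On this carbon-carbon bond: the forecast of 2.02 Å for C4-C9 came out 0.24 Å too long. The other breaking bond comes next, and the same structure shows a C8-N1 distance of 2.43 Å. The forecast of 2.28 Å for C8-N1 came out 0.15 Å too short, which counts as a hit.

Lengths done. How far has each bond come in bond order? For the ring bond at the carbonyl carbon, C4-C9 has made 36% of its change in bond order. For the ring bond at nitrogen, C8-N1 has made 89% of its change in bond order. Averaging is done for me: the two breaking bonds have made 62% of their change in bond order on average. Where the saddle point lies between the two sides is my next question: the blind forecast that the transition state would be central does not hold: the saddle point is late.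

Now the energies. I commit to the reaction energy, and the calculation finds a reaction energy that comes to 8.3 kcal/mol. For the back reaction there is a 27.8 kcal/mol reverse barrier above the separate products. The forward climb comes out as a barrier of 36.1 kcal/mol above the reactant. As for that height, the blind forecast of 57.0 kcal/mol for the barrier came out 20.9 kcal/mol too high.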